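Notes to self on the cycloaddition of `[CH:3]#[N+:7][CH2-:8]` with `N#C[C:6]1=[CH:2]CCC1`, giving `N#C[C@:6]12CCC[C@H:2]1[CH2:8][N:7]=[CH:3]2`.

Bonds that change: C3-C6 forms and C8-C2 forms. These are the two new links between the partners. Within the ring partner, C6-C2 drops to a single bond. Nothing on the list is marked as breaking outright.

Who carries what, read straight off the drawings. C3 and C8 are the two carbon ends of the three-atom partner, with N7 between them. N7 has the formal positive charge and C8, the methylene end, the formal negative one. In the other partner, C6 and C2 are the two alkene carbons inside a five-membered carbocycle. C6 bears the cyano group; C2 bears a hydrogen. In the product C6 and C2 are shared by two fused five-membered rings, the old carbocycle and a new one that contains N7. C6 ends up with four carbon neighbours, and N7 is drawn with a double bond to C3.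

Questions for the walk along the path. Where on the path does the transition state lie? How high is the barrier? How long are the two new bonds at the top, and what are their bond orders there? Does the bond change run in one stage or in several?

Conventions, so I do not have to look them up again: the level is B3LYP-D3(BJ)/def2-SVP in the gas phase and the energies are given in electronic energy, unless something else is named; a barrier is counted from the complex of the two partners. Also, by bond order is meant the Wiberg bond order in the IAO basis, by charge the IAO charge.

Start with the shape of the path: along the path the bonds change in one stage.

Now the top of the energy curve. What to look at here is the pair of carbon-carbon distances between the partners, C3 to C6 on the cyano-bearing side and C8 to C2 on the hydrogen-bearing side, each with its bond order. In the calculation, at 32% of the stretch of the path in which the bonds change the electronic energy at B3LYP-D3(BJ)/def2-SVP in the gas phase is 8.7 kcal/mol above the complex of the two partners, with C3-C6 at 2.48 Å (bond order 0.19), C8-C2 at 2.39 Å (0.27). That point is the saddle point itself: the transition state comes at 32% of the stretch of the path in which the bonds change. On its position, judged by how far the bond changes have come, the transition state is early.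

For the barrier, the geometry level yields a barrier in electronic energy above the complex of the two partners at B3LYP-D3(BJ)/def2-SVP in the gas phase that comes to 8.7 kcal/mol. The single-point check on the same geometries comes out as a barrier in electronic energy above the complex of the two partners at ωB97M-V/def2-TZVP//B3LYP-D3(BJ)/def2-SVP in the gas phase that comes to 10.6 kcal/mol.

How far along does each new bond reach the midpoint of its change? For the cyano side, C3-C6 reaches half of its change at 57% of the stretch of the path in which the bonds change. For the methylene side, C8-C2 reaches half of its change at 47% of that stretch.

Last stop, toward the product end. Look again at the same two distances and bond orders, and at where the energy stands relative to the complex: at 77% of the stretch of the path in which the bonds change the electronic energy at B3LYP-D3(BJ)/def2-SVP in the gas phase is 23.8 kcal/mol below the complex of the two partners, with C3-C6 at 2.00 Å (bond order 0.69), C8-C2 at 1.84 Å (0.85).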